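Sulfur is the centre of the left-hand structure of `O=[N+]([O-])c1ccc([S@:5]([CH2:1][CH:6]=[CH2:3])=[O:2])cc1>>O=[N+]([O-])c1ccc([S:5][O:2][CH2:3][CH:6]=[CH2:1])cc1`: S5 carries the oxygen O2, drawn with a double bond, a benzene ring with a nitro group para to sulfur, and the methylene carbon C1 of an allyl group.

The step drawn here, read from left to right, is a [2,3]-sigmatropic rearrangement of an allylic sulfoxide or selenoxide (the Mislow-Evans type).

The reactant is an aryl allyl sulfoxide, and S5 is drawn with a defined configuration, its three substituents being O2, C1 and the ring carbon of the aryl group. C1 carries two hydrogens and is joined by a single bond to C6, a carbon with one hydrogen. C6 is joined by a double bond to C3, the terminal methylene carbon. No alkyl group or other substituent stands on C1, C6 or C3. The nitro group stands on the ring carbon opposite the one bonded to S5, and none of its atoms is a reacting atom.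

O2 and C3 stand at the two ends of the chain O2, S5, C1, C6, C3. C3-O2 forms between those ends, and C1-S5 breaks in the same step. At the saddle point the reacting atoms form a ring of five atoms: S5, C1, C6, C3 and O2. C6-C1 rises to a double bond, C3-C6 drops to a single bond, and S5-O2 drops to a single bond. In the product, `[CH2:1]=[CH:6][CH2:3][O:2][S:5]c1ccc([N+](=O)[O-])cc1`, a sulfenate ester, S5 bears the aryl group and O2, and the defined configuration at sulfur is gone; the allyl group now stands on O2 through C3, with C1 as its terminal methylene carbon.

Gas phase, electronic energies, barriers from the reactant at its lowest located minimum; the geometries come from B3LYP-D3(BJ)/def2-SVP. 21.8 kcal/mol at M06-2X/def2-TZVP, 22.7 kcal/mol at ωB97M-V/def2-TZVP: this step's barrier moves by +0.9 kcal/mol between the two. The 99 steps of its class computed alike show +0.4 kcal/mol in the median for that change, eight of ten between -0.2 kcal/mol and +1.0 kcal/mol: this step lies inside that span. A small median move, +0.4 kcal/mol: what counts on a next step of this class computed alike is the allowance, 0.6 kcal/mol around the barrier at M06-2X/def2-TZVP with the median added: it held in eight of ten or more of these steps. This step's own sum, 22.2 kcal/mol, misses its barrier at ωB97M-V/def2-TZVP by 0.5 kcal/mol: within the allowance; taken as it is, the barrier at M06-2X/def2-TZVP misses that at ωB97M-V/def2-TZVP by 0.9 kcal/mol; this step is itself among the 99 steps counted.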